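`C[C:1](O[N:2](C)[C:9]#N)=[O:7]`

A: Start with the bonds. N2-C1 forms, C9-O7 forms, and N2-C9 breaks. Those are the bonds that form or break in `C[C:1](O[N:2](C)[C:9]#N)=[O:7]>>C[C@:1]1([O:7][C:9]#N)O[N:2]1C`.

B: Read it to me from the structures. What is attached to what in `CC(=O)ON(C)C#N`?

A: N2 carries a methyl group, the cyano carbon C9 and an oxygen that leads on to the acyl carbon C1. O7 is the carbonyl oxygen on C1. In `C[N:2]1O[C@:1]1(C)[O:7][C:9]#N` the cyano group stands on O7, and N2 is tied to C1.

B: So N2, C1 and the bridging oxygen make a ring of three atoms in the product. And C1-O7?

A: C1-O7 drops to a single bond, as drawn.

B: Which atoms take part at the saddle point?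

A: C1, N2, C9 and O7. At the saddle point these reacting atoms form a ring of four atoms.

B: Then the cyano group is handed from N2 to O7 while the small ring closes, in the same step. How high is the barrier, and how much does the number move when the level changes? Give me the convention before any number.

A: Here it is: barriers are counted from the minimum at the reactant end of the path; unless something else is named they are given in electronic energy, in the gas phase, at B3LYP-D3(BJ)/def2-SVP. The saddle point and the minima on both sides were optimised there, and every other level is a single point on those geometries. For the climb the calculation gives a barrier of 75.8 kcal/mol in electronic energy above the minimum at the reactant end of the path at B3LYP-D3(BJ)/def2-SVP in the gas phase.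

B: And where does the path end?

A: The calculation gives a reaction energy of 33.0 kcal/mol in electronic energy between the minima at the two ends of the path at B3LYP-D3(BJ)/def2-SVP in the gas phase.

B: Keep the functional and take the dispersion term away. What is left?

A: The calculation then gives a barrier of 76.7 kcal/mol in electronic energy above the minimum at the reactant end of the path at B3LYP/def2-SVP//B3LYP-D3(BJ)/def2-SVP in the gas phase. For the end of the path it gives a reaction energy of 33.3 kcal/mol in electronic energy between the minima at the two ends of the path at B3LYP/def2-SVP//B3LYP-D3(BJ)/def2-SVP in the gas phase.

B: What does the term itself do to the barrier?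

A: According to the calculation, at B3LYP-D3(BJ)/def2-SVP, in electronic energy, the D3(BJ) dispersion term moves the barrier, counted from the minimum at the reactant end of the path, by 0.9 kcal/mol, which counts as about the same.

B: Now the other functional with the other basis set.

A: There the calculation gives a barrier of 71.9 kcal/mol in electronic energy above the minimum at the reactant end of the path at ωB97M-V/def2-TZVP//B3LYP-D3(BJ)/def2-SVP in the gas phase. The product end comes with a reaction energy of 29.2 kcal/mol in electronic energy between the minima at the two ends of the path at ωB97M-V/def2-TZVP//B3LYP-D3(BJ)/def2-SVP in the gas phase.

B: And the shift against the geometry's own level?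

A: In the calculation, going from B3LYP-D3(BJ)/def2-SVP to ωB97M-V/def2-TZVP//B3LYP-D3(BJ)/def2-SVP, in electronic energy in the gas phase, lowers the barrier, counted from the minimum at the reactant end of the path, by 3.9 kcal/mol.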